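Look first at what sits around the reacting atoms in `COC(=O)c1ccc([C:2](=O)[O:6]/[CH:9]=[CH:4]\[C:7](C)=[O:1])cc1>>COC(=O)c1ccc([C:2](=O)[O:1]/[C:7](C)=[CH:4]\[CH:9]=[O:6])cc1`. On the left, the carbonyl carbon C2 is attached to a benzene ring, and the para position of that ring carries a methyl ester. C2 is also bonded to O6, which sits on the alkene carbon C9. The other alkene carbon, C4, is joined to C7, and C7 carries a methyl group and the ketone oxygen O1.

The step drawn here, read from left to right, is a 1,5-shift of an acyl group between the two oxygens of an enol ester of a 1,3-dicarbonyl compound.

Reading the two sides against each other, the O1-C2 bond forms and the O6-C2 bond breaks. C7-C4 and C9-O6 each rise to a double bond, while O1-C7 and C4-C9 each drop to a single bond.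

From these structures, the forecaster reasoned that the barrier should come from C2 turning partly tetrahedral while two carbon-oxygen bonds are partial. It thought the para ester should make C2 more electrophilic and lower the barrier somewhat. The forecaster judged that the basic cost of the reorganisation should still dominate. For the energy of the step, the forecaster reasoned that the trisubstituted alkene of the product should be a gain. It argued that turning a ketone carbonyl into an aldehyde carbonyl should be a loss. The forecaster concluded that the carbonyl change should slightly outweigh the alkene gain and leave the step uphill.

Now for real energies: unless something else is named, an energy here is an electronic energy at ωB97M-V/def2-TZVP on geometries from B3LYP-D3(BJ)/def2-SVP in the gas phase, and a barrier is counted from the reactant at its lowest located minimum. The calculation finds a barrier in electronic energy above the reactant at its lowest located minimum at ωB97M-V/def2-TZVP//B3LYP-D3(BJ)/def2-SVP in the gas phase that comes to 20.0 kcal/mol. The blind forecast of 28.0 kcal/mol for the barrier in electronic energy above the reactant at its lowest located minimum at ωB97M-V/def2-TZVP//B3LYP-D3(BJ)/def2-SVP in the gas phase came out 8.0 kcal/mol too high.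

That is the bare electronic figure, and a chemist planning a reaction may want another kind of energy. Zero-point energy comes in next, with a barrier in electronic energy with zero-point energy above the reactant at its lowest located minimum at ωB97M-V/def2-TZVP//B3LYP-D3(BJ)/def2-SVP in the gas phase that comes to 18.9 kcal/mol.

The enthalpy of activation is the heat taken up, at constant pressure, in carrying a mole of reactant to the saddle point. Here the calculation has a barrier in enthalpy above the reactant at its lowest located minimum at ωB97M-V/def2-TZVP//B3LYP-D3(BJ)/def2-SVP in the gas phase that comes to 18.5 kcal/mol. The harmonic treatment yields a barrier in free energy (harmonic, 1 atm) above the reactant at its lowest located minimum at ωB97M-V/def2-TZVP//B3LYP-D3(BJ)/def2-SVP in the gas phase that comes to 19.8 kcal/mol. Treating the low modes after Grimme gives a barrier in free energy (low modes after Grimme, 1 atm) above the reactant at its lowest located minimum at ωB97M-V/def2-TZVP//B3LYP-D3(BJ)/def2-SVP in the gas phase that comes to 19.6 kcal/mol. Changing the standard state brings a barrier in free energy (harmonic, 1 M) above the reactant at its lowest located minimum at ωB97M-V/def2-TZVP//B3LYP-D3(BJ)/def2-SVP in the gas phase that comes to 19.8 kcal/mol, and with the Grimme treatment a barrier in free energy (low modes after Grimme, 1 M) above the reactant at its lowest located minimum at ωB97M-V/def2-TZVP//B3LYP-D3(BJ)/def2-SVP in the gas phase that comes to 19.6 kcal/mol.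

Now keep the geometries and change the level. The barrier in electronic energy above the reactant at its lowest located minimum in the gas phase, always with the saddle point and the minima on both sides as optimised at B3LYP-D3(BJ)/def2-SVP, comes to 18.9 kcal/mol at B3LYP-D3(BJ)/def2-SVP, 19.2 kcal/mol at PBE0-D3(BJ)/def2-SVP, 19.0 kcal/mol at PBE0-D3(BJ)/def2-TZVP, 20.9 kcal/mol at ωB97X-D/6-311+G(d,p) and 20.0 kcal/mol at ωB97M-V/def2-TZVP. Taking each against the geometry's own level, in electronic energy in the gas phase, the change from B3LYP-D3(BJ)/def2-SVP to PBE0-D3(BJ)/def2-SVP//B3LYP-D3(BJ)/def2-SVP moves the barrier, counted from the reactant at its lowest located minimum, by 0.3 kcal/mol, which counts as about the same. Next, in electronic energy in the gas phase, the change from B3LYP-D3(BJ)/def2-SVP to PBE0-D3(BJ)/def2-TZVP//B3LYP-D3(BJ)/def2-SVP moves the barrier, counted from the reactant at its lowest located minimum, by 0.1 kcal/mol, which counts as about the same. Finally, in electronic energy in the gas phase, the change from B3LYP-D3(BJ)/def2-SVP to ωB97X-D/6-311+G(d,p)//B3LYP-D3(BJ)/def2-SVP raises the barrier, counted from the reactant at its lowest located minimum, by 2.1 kcal/mol.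

That leaves where the step leads. The path ends with a 0.3 kcal/mol reaction energy in electronic energy between the minima at the two ends of the path at ωB97M-V/def2-TZVP//B3LYP-D3(BJ)/def2-SVP in the gas phase. The geometry's own level has a -0.3 kcal/mol reaction energy in electronic energy between the minima at the two ends of the path at B3LYP-D3(BJ)/def2-SVP in the gas phase. The calculation also gives a 5.5 kcal/mol reaction energy in electronic energy between the separate, relaxed molecules of the two sides at ωB97M-V/def2-TZVP//B3LYP-D3(BJ)/def2-SVP in the gas phase. The blind forecast of 3.0 kcal/mol for the reaction energy in electronic energy between the separate, relaxed molecules of the two sides at ωB97M-V/def2-TZVP//B3LYP-D3(BJ)/def2-SVP in the gas phase came out 2.5 kcal/mol too low.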